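`COc1ccc([C:9]2=[CH:6][C@@H:11]3[C:1](=O)[O:3][C@H:8]2[CH:10]=[CH:7]3)cc1`

What does a 4-methoxyphenyl group on C9 change when `COc1ccc([C:9]2=[CH:6][C@@H:11]3[C:1](=O)[O:3][C@H:8]2[CH:10]=[CH:7]3)cc1` gives up carbon dioxide, set beside the parent `O=[C:1]1[C@H:11]2[CH:7]=[CH:10][C@@H:8]([O:3]1)[CH:9]=[CH:6]2`?

C11-C1 and C8-O3 have to break, and C1 leaves with O3 as carbon dioxide, `O=[C:1]=[O:3]`, in which O3-C1 rises to a double bond. The carbons C6, C7, C8, C9, C10 and C11 stay behind; they form a ring in the reactant, and that ring ends as a benzene ring in `COc1ccc(-c2ccccc2)cc1` and as `c1ccccc1` in the parent.

The one change sits on C9: the parent carries hydrogen there, the other member carries 4-methoxyphenyl. C9 holds neither of the two breaking bonds. It stands next to C8, one end of C8-O3, and two bonds from C11, one end of C11-C1, through C6.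

How high is the barrier with and without the group? Which of the two breaking bonds has come further in each member, and does the group alter that? Do the distances and charges at the reacting atoms differ? Where does each step end?

For every energy here, the level is ωB97M-V/def2-TZVP//B3LYP-D3(BJ)/def2-SVP in the gas phase and the energies are given in electronic energy, unless something else is named; a barrier is counted from the reactant at its lowest located minimum. In the calculation, going from the hydrogen member to the 4-methoxyphenyl member raises the barrier in electronic energy above the reactant at its lowest located minimum at ωB97M-V/def2-TZVP//B3LYP-D3(BJ)/def2-SVP in the gas phase by 1.2 kcal/mol, from 18.7 kcal/mol to 19.9 kcal/mol.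

The next place to look is the transition state of each member, at the two breaking bonds and the atoms that carry them. The bond orders are of Wiberg's kind, in the IAO basis and the charges are IAO charges, at B3LYP-D3(BJ)/def2-SVP. Along the path, the transition state is early in both members. The bond next to the group is C8-O3, with C11-C1 beyond C6. For lengths and charges, the two members are about the same in the C11-C1 distance, the C8-O3 distance, the charge on C11, the charge on C8, the charge on O3 and the charge on C1, all at the transition state.

That leaves the two bonds within each member. At the transition state of the hydrogen member, C11-C1 is less advanced than C8-O3. With the group in place, at the transition state of the 4-methoxyphenyl member, C8-O3 is further along than C11-C1.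

As for the end of the step, the reaction energy in electronic energy between the separate, relaxed molecules of the two sides at ωB97M-V/def2-TZVP//B3LYP-D3(BJ)/def2-SVP in the gas phase for the 4-methoxyphenyl member, -43.4 kcal/mol, is higher than that for the hydrogen member, -45.4 kcal/mol. For the barrier from the method that gave the geometries, the barrier in electronic energy above the reactant at its lowest located minimum at B3LYP-D3(BJ)/def2-SVP in the gas phase for the 4-methoxyphenyl member, 15.5 kcal/mol, is higher than that for the hydrogen member, 13.9 kcal/mol.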